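Let us look at what sits on the reacting atoms in `COC(=O)[C:9](C(C)=O)=[N+:2]=[N-:1].C[C:3]#[C:5]CC#N>>COC(=O)[C@:9]1(C(C)=O)[N:2]=[N:1][C:3](C)=[C:5]1CC#N`. C9 is the diazo carbon, and it carries an ester group and an acetyl group. N2 is bonded to C9, and N1 is the terminal nitrogen. On the alkyne, C3 bears a methyl group, while C5 bears a methylene that leads on to a cyano group. C9-C5 and N1-C3 form, so a ring of five atoms closes, and C9-N2 drops to a single bond while C3-C5 drops to a double bond.

The step drawn here, read from left to right, is a 1,3-dipolar cycloaddition of a diazo compound to an alkyne.

Before any numbers, we can retell what a forecaster made of these structures. The forecaster reasoned that the ester and the acetyl group should spread the negative charge of the dipole and leave it sluggish. The forecaster judged the methyl group a weak donor. It thought that the cyano group would pull only weakly across its methylene. That mismatch and the bending of both linear units should push the barrier up. For the reaction energy, the forecaster reasoned that two new sigma bonds would replace weak pi bonding and make the step run downhill. It expected the lost delocalization into the two carbonyl groups to temper this, so that the reaction should be clearly downhill but not extreme.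

Now, how high is the climb? We fix our convention: what follows is electronic energy at ωB97M-V/def2-TZVP on geometries from B3LYP-D3(BJ)/def2-SVP in the gas phase, with each barrier counted from the separated molecules, wherever nothing else is named. The calculation gives a 25.0 kcal/mol barrier above the separated molecules, in electronic energy at ωB97M-V/def2-TZVP//B3LYP-D3(BJ)/def2-SVP in the gas phase. The blind forecast of 27.0 kcal/mol for the barrier in electronic energy above the separated molecules at ωB97M-V/def2-TZVP//B3LYP-D3(BJ)/def2-SVP in the gas phase proved 2.0 kcal/mol too high, which counts as a hit.

Let us walk through the kinds of energy on the board. Zero-point energy is the vibrational energy that a molecule keeps even in its lowest vibrational state. With that term in, we have a 25.9 kcal/mol barrier above the separated molecules, in electronic energy with zero-point energy at ωB97M-V/def2-TZVP//B3LYP-D3(BJ)/def2-SVP in the gas phase. Next we write down a 25.3 kcal/mol barrier above the separated molecules, in enthalpy at ωB97M-V/def2-TZVP//B3LYP-D3(BJ)/def2-SVP in the gas phase. Then comes a 40.0 kcal/mol barrier above the separated molecules, in free energy (harmonic, 1 atm) at ωB97M-V/def2-TZVP//B3LYP-D3(BJ)/def2-SVP in the gas phase. Treating the low modes, we reach a 40.4 kcal/mol barrier above the separated molecules, in free energy (low modes after Grimme, 1 atm) at ωB97M-V/def2-TZVP//B3LYP-D3(BJ)/def2-SVP in the gas phase. Turning to the standard state, we note a 38.1 kcal/mol barrier above the separated molecules, in free energy (harmonic, 1 M) at ωB97M-V/def2-TZVP//B3LYP-D3(BJ)/def2-SVP in the gas phase. Beside it stands a 38.6 kcal/mol barrier above the separated molecules, in free energy (low modes after Grimme, 1 M) at ωB97M-V/def2-TZVP//B3LYP-D3(BJ)/def2-SVP in the gas phase.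

So far we have counted from the separated molecules. The partners also sit together in a complex at the reactant end of the path. From that minimum we read a 28.1 kcal/mol barrier above the complex of the two partners, in electronic energy at ωB97M-V/def2-TZVP//B3LYP-D3(BJ)/def2-SVP in the gas phase. The same zero gives us a 30.6 kcal/mol barrier above the complex of the two partners, in free energy (harmonic, 1 M) at ωB97M-V/def2-TZVP//B3LYP-D3(BJ)/def2-SVP in the gas phase.

Where does the step lead? The calculation finds a -42.7 kcal/mol reaction energy between the separate, relaxed molecules of the two sides, in electronic energy at ωB97M-V/def2-TZVP//B3LYP-D3(BJ)/def2-SVP in the gas phase. We also have a -39.5 kcal/mol reaction energy between the minima at the two ends of the path, in electronic energy at ωB97M-V/def2-TZVP//B3LYP-D3(BJ)/def2-SVP in the gas phase. The blind forecast of -30.0 kcal/mol for the reaction energy in electronic energy between the separate, relaxed molecules of the two sides at ωB97M-V/def2-TZVP//B3LYP-D3(BJ)/def2-SVP in the gas phase proved 12.7 kcal/mol too high.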